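`COC(=O)[CH:2]=[N+:8]=[N-:4].CN(C)[C:6]#[N:5]`

Which bonds change when this diazo ester meets this cyano compound, and what does the calculation say of the barrier?

A methyl ester group and one hydrogen sit on C2, and a dimethylamino group sits on C6, in the reaction as drawn: `COC(=O)[CH:2]=[N+:8]=[N-:4].CN(C)[C:6]#[N:5]>>COC(=O)[C@H:2]1[N:8]=[N:4][N:5]=[C:6]1N(C)C`.

The step drawn here, read from left to right, is a 1,3-dipolar cycloaddition of a diazo compound to a nitrile.

Take the left-hand partner, `COC(=O)[CH:2]=[N+:8]=[N-:4]`, and read along its row of three atoms. C2 is double-bonded to N8, and N8 is double-bonded to N4. N8 carries a formal positive charge and N4 a formal negative charge. The carbonyl carbon of the ester is attached directly to C2, so the ester group stands right beside a reacting atom.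

The other partner, `CN(C)[C:6]#[N:5]`, has a triple bond between C6 and N5. C6 is attached to the nitrogen of the dimethylamino group, and that nitrogen bears two methyl groups. N5 is the end of the molecule and bears nothing else.

Two bonds form. The new bond C2-C6 joins carbon to carbon, and the new bond N4-N5 joins nitrogen to nitrogen. C2-N8 drops to a single bond. C6-N5 drops to a double bond. The link between N8 and N4 is drawn double on both sides of the arrow. At the saddle point the reacting atoms form a ring of five atoms.

The product has one new ring of five atoms and no formal charges. C2 is now a stereocentre, bearing its hydrogen and the ester group.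

The geometries come from B3LYP-D3(BJ)/def2-SVP; the barriers, electronic energies in the gas phase, count from the separated molecules.

At M06-2X/def2-TZVP this step's barrier is 27.4 kcal/mol, at ωB97M-V/def2-TZVP 24.6 kcal/mol: a move by -2.8 kcal/mol.

For that change the class's median is -1.8 kcal/mol over 47 steps computed alike; eight of ten lie between -2.9 kcal/mol and -1.0 kcal/mol; this step lies inside that span.

A next step of this class computed alike: its barrier at M06-2X/def2-TZVP plus the class's median, give or take 1.1 kcal/mol, is what to expect at ωB97M-V/def2-TZVP: it held in eight of ten or more of these steps.

This step's own sum, 25.6 kcal/mol, misses its barrier at ωB97M-V/def2-TZVP by 1.0 kcal/mol: within the allowance; without the median added the miss is 2.8 kcal/mol; this step is itself among the 47 steps counted.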